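`CC(=O)[C:8]#[N+:9][O-:4].N#C[C:1]1=[CH:2]CCC1=O`

Student: How high is the barrier when these two molecules join, and what does the transition state look like?

Tutor: Let me begin where somebody with nothing but the drawings began. On seeing the structures, the forecaster thought of a dipolar cycloaddition that would close both new bonds in a single step. The forecaster reasoned that the ketone and the cyano group should pull the empty orbital of the alkene down, and that this orbital would have its larger lobe on C2. It reasoned that the filled frontier orbital of the dipole would be largest on the oxygen. The forecaster concluded that the oxygen contact to C2 should be the tighter of the two at the saddle point. The carbon contact to C1 was expected to stay longer, since the forecaster pictured C1 as a fully substituted carbon flanked by the cyano group and the ring ketone. For the barrier, the forecaster argued that the acetyl group would weaken the dipole as a nucleophile and that the loaded C1 and the fused product would add cost. The climb was expected to be easy yet still real. Because both contacts would still be long and the alkene carbons only partly pyramidal, the forecaster judged that the saddle point should come early.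

Now for what can be read from the drawings before any number. To fix names, partner A is `CC(=O)[C:8]#[N+:9][O-:4]`, which bears O4, C8 and N9, and partner B is `N#C[C:1]1=[CH:2]CCC1=O`, which bears C1 and C2. In partner A an acetyl group sits on C8, which is triply bonded to N9, and N9 carries O4 with its formal negative charge. In partner B the double bond C1-C2 lies inside a five-membered ring. C1 bears the cyano group and is next to the ring carbonyl, while C2 bears a hydrogen and is next to a ring methylene. Two bonds form: C8-C1 forms and O4-C2 forms. In the drawings C8-N9 drops to a double bond and C1-C2 drops to a single bond. The product therefore holds a new five-membered ring fused to the old one. The reacting atoms O4, N9, C8, C1 and C2 form a ring of five atoms at the transition state, and the path runs in one stage.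

Geometry comes next. For the carbon contact, the optimised saddle point has C8-C1 at 2.24 Å at the transition state, on the way to C8-C1 at 1.53 Å at the product end of the path. On this distance, the blind forecast of 2.45 Å for C8-C1 at the transition state was 0.21 Å too long. The oxygen contact stands as O4-C2 at 2.05 Å, and it ends as O4-C2 at 1.45 Å at the product end of the path. The blind forecast of 2.05 Å for O4-C2 at the transition state was exactly right, which counts as a hit.

The motion across the saddle point is a single imaginary frequency of 408i cm-1. Within that mode C8-C1 makes up 54% of the stretching of the two forming bonds in the imaginary mode, and O4-C2 makes up 46% of the stretching of the two forming bonds in the imaginary mode.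

Lengths say where the atoms are; how much bonding there is needs another measure, and here the charges are IAO charges and the bond orders are of Wiberg's kind, in the IAO basis, at B3LYP-D3(BJ)/def2-SVP. By that measure C8-C1 has covered 30% of the way to its product bond order at the transition state, and O4-C2 has covered 38% of the way to its product bond order. The old bonds of the ring show a C8-N9 bond order of 2.08, a C1-C2 bond order of 1.39 and an N9-O4 bond order of 1.39. Between the two molecules, partner A has given up 0.04 e of charge at the transition state. As for the frontier orbitals, the gap from the HOMO of partner A to the LUMO of partner B at B3LYP-D3(BJ)/def2-SVP, 5.3 eV, and the gap from the HOMO of partner B to the LUMO of partner A at B3LYP-D3(BJ)/def2-SVP, 5.1 eV, are about the same. Across the pair of new bonds, on average the two forming bonds stand at 34% of their change in bond order at the transition state. Concerning the place of the saddle point on the path: the blind forecast that the transition state would be early holds: the saddle point is early.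

That leaves your question about the height. A convention is needed once: unless something else is named, an energy here is an electronic energy at ωB97M-V/def2-TZVP on geometries from B3LYP-D3(BJ)/def2-SVP in the gas phase, and a barrier is counted from the separated molecules. Between the two sides, the calculation finds a reaction energy of -42.9 kcal/mol in electronic energy between the separate, relaxed molecules of the two sides at ωB97M-V/def2-TZVP//B3LYP-D3(BJ)/def2-SVP in the gas phase. The climb itself comes out as a barrier of 8.8 kcal/mol in electronic energy above the separated molecules at ωB97M-V/def2-TZVP//B3LYP-D3(BJ)/def2-SVP in the gas phase. Set against that number, the blind forecast of 13.0 kcal/mol for the barrier in electronic energy above the separated molecules at ωB97M-V/def2-TZVP//B3LYP-D3(BJ)/def2-SVP in the gas phase was 4.2 kcal/mol too high.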